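Read as drawn, the reactant `C/[CH:1]=[N:5]/[C:6](C)(C)[CH:7](C)C` is an open-chain imine with a single nitrogen, N5, and eight carbon atoms. C1 carries a methyl group and the hydrogen H1, and it is joined to N5 by the double bond of the imine. N5 bears C6 as its other substituent. C6 carries two methyl groups and C7, and so has four carbon or nitrogen neighbours and bears no hydrogen. C7 is the central carbon of an isopropyl group: it bears two methyl groups and one hydrogen of its own. The step as drawn is `C/[CH:1]=[N:5]/[C:6](C)(C)[CH:7](C)C>>C[C-:1]=[N+:5]=[C:6](C)C.C[CH2:7]C`. Steps of two public data sets, computed anew, with the same pattern of forming, breaking and order-changing bonds between the same elements make up its class.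

One molecule goes in and two come out. The reacting atoms are C1, H1, N5, C6 and C7, and the five methyl groups stay on the carbons that carry them in the reactant. C1-H1 breaks, and H1 leaves the imine carbon for C7, at the far end of the chain, where C7-H1 forms. C6-C7 breaks as well, which splits the chain between the two branched carbons. C6-N5 rises to a double bond. The double bond of the imine is drawn double on both sides of the arrow. The first product, `C[C-:1]=[N+:5]=[C:6](C)C`, is a chain of C1, N5 and C6 with a double bond on each side of N5. N5 bears a formal positive charge and C1 a formal negative charge, and C1 has a methyl group as its one substituent. The second product is propane, `C[CH2:7]C`, with H1 as the new hydrogen on C7.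

Gas phase, electronic energies, barriers from the minimum at the reactant end of the path; the geometries come from B3LYP-D3(BJ)/def2-SVP. Between M06-2X/def2-TZVP and ωB97M-V/def2-TZVP this step's barrier moves by +0.2 kcal/mol: from 79.1 kcal/mol to 79.3 kcal/mol. Over 48 steps of the class, computed alike, that change has a median of +0.3 kcal/mol; its middle eight tenths run from -0.4 kcal/mol to +1.1 kcal/mol: this step lies inside that span. A small median move, +0.3 kcal/mol: what counts on a next step of this class computed alike is the allowance, 0.8 kcal/mol around the barrier at M06-2X/def2-TZVP with the median added: it held in eight of ten or more of these steps. For this step too the sum came within the allowance: 79.4 kcal/mol, 0.1 kcal/mol from its barrier at ωB97M-V/def2-TZVP; with nothing added the two barriers lie 0.2 kcal/mol apart; this step is one of the 48 steps counted.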